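I start with the drawn reactant, `C[CH2:6]CC(O)[C:7](N)=[O:1]`. C7 is the amide carbon. It carries O1 as its doubly bonded oxygen, an amino group, and a carbon that bears a hydroxyl group. One methylene further along the chain stands C6. C6 holds a methyl group and the hydrogen H6.

Now the product, `C[CH:6]1CC(O)[C:7]1(N)[OH:1]`. C6 is bonded to C7 there, so a ring of four carbons has closed. The former H6 stands on O1. C7 now holds an amino group and a hydroxyl group side by side.

I commit to the bond list. C6-C7 forms. O1-H6 forms. C6-H6 breaks. C7-O1 drops to a single bond. With labels the step is `C[CH2:6]CC(O)[C:7](N)=[O:1]>>C[CH:6]1CC(O)[C:7]1(N)[OH:1]`.

What does the saddle point look like? The reacting atoms are C6, H6, O1 and C7, and at the saddle point they form a ring of four atoms. The hydrogen crosses from carbon to oxygen in the same step in which the two carbons join.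

The saddle point and the minima on both sides of it were optimised at B3LYP-D3(BJ)/def2-SVP. Every other level is a single point on those structures.

How high is the barrier? How endothermic is the step? How far does each number depend on the level that is named with it?

I need a convention before any energy: what follows is electronic energy at B3LYP-D3(BJ)/def2-SVP in the gas phase wherever nothing else is named, with each barrier counted from the minimum at the reactant end of the path.

At the geometry's own level the calculation finds an 83.6 kcal/mol barrier in electronic energy above the minimum at the reactant end of the path at B3LYP-D3(BJ)/def2-SVP in the gas phase. Beside it stands a reaction energy in electronic energy between the minima at the two ends of the path at B3LYP-D3(BJ)/def2-SVP in the gas phase that comes to 39.9 kcal/mol.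

Next I take the level whose name differs only in the dispersion term. Here the climb comes out as an 84.6 kcal/mol barrier in electronic energy above the minimum at the reactant end of the path at B3LYP/def2-SVP//B3LYP-D3(BJ)/def2-SVP in the gas phase. As for the shift, in electronic energy in the gas phase, the change from B3LYP-D3(BJ)/def2-SVP to B3LYP/def2-SVP//B3LYP-D3(BJ)/def2-SVP moves the barrier, counted from the minimum at the reactant end of the path, by 1.0 kcal/mol, which counts as about the same. The two ends of the path are separated by a reaction energy in electronic energy between the minima at the two ends of the path at B3LYP/def2-SVP//B3LYP-D3(BJ)/def2-SVP in the gas phase that comes to 41.1 kcal/mol.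

Then the remaining level. The single points there yield an 86.6 kcal/mol barrier in electronic energy above the minimum at the reactant end of the path at M06-2X/def2-TZVP//B3LYP-D3(BJ)/def2-SVP in the gas phase. With it comes a reaction energy in electronic energy between the minima at the two ends of the path at M06-2X/def2-TZVP//B3LYP-D3(BJ)/def2-SVP in the gas phase that comes to 35.7 kcal/mol. Against the geometry's own level, in electronic energy in the gas phase, the change from B3LYP-D3(BJ)/def2-SVP to M06-2X/def2-TZVP//B3LYP-D3(BJ)/def2-SVP raises the barrier, counted from the minimum at the reactant end of the path, by 3.0 kcal/mol.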